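`CC(=O)[C:3]#[N+:2][O-:9].CS(=O)(=O)[C:8](C)=[CH2:1]`

Student: If a paper quotes a barrier for this cycloaddition, how high is it, and how does that number depend on the level named beside it?

Tutor: Start with the ring of five atoms in which the bonds change at the saddle point: C1, C3, N2, O9 and C8. Three of them, C3, N2 and O9, come from `CC(=O)[C:3]#[N+:2][O-:9]`, where C3 carries an acetyl group, N2 bears the formal positive charge and O9 the negative one. The other two, C1 and C8, are the alkene carbons of `CS(=O)(=O)[C:8](C)=[CH2:1]`; C1 is the methylene end, and C8 carries a methyl group and the methylsulfonyl group. Two bonds form: C3-C1 is a new bond, and O9-C8 is a new bond. As drawn, C3-N2 drops to a double bond and C1-C8 drops to a single bond. What comes out is `CC(=O)[C:3]1=[N:2][O:9][C@@:8](C)(S(C)(=O)=O)[CH2:1]1`.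

Now to the energies, and here a convention is needed: barriers are counted from the separated molecules; unless something else is named they are given in electronic energy, in the gas phase, at B3LYP-D3(BJ)/def2-SVP. The saddle point and the minima on both sides were optimised there, and every other level is a single point on those structures. How high is the climb at the geometry's own level? The calculation finds a 5.1 kcal/mol barrier in electronic energy above the separated molecules at B3LYP-D3(BJ)/def2-SVP in the gas phase. Beside it stands a reaction energy in electronic energy between the separate, relaxed molecules of the two sides at B3LYP-D3(BJ)/def2-SVP in the gas phase that comes to -51.3 kcal/mol.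

What happens when the basis set alone is exchanged? The single points yield an 8.9 kcal/mol barrier in electronic energy above the separated molecules at B3LYP-D3(BJ)/def2-TZVP//B3LYP-D3(BJ)/def2-SVP in the gas phase. Set against the starting value, in electronic energy in the gas phase, the change from B3LYP-D3(BJ)/def2-SVP to B3LYP-D3(BJ)/def2-TZVP//B3LYP-D3(BJ)/def2-SVP raises the barrier, counted from the separated molecules, by 3.7 kcal/mol.

Next, keep the first basis set and take another level. Here we get a 5.7 kcal/mol barrier in electronic energy above the separated molecules at PBE0-D3(BJ)/def2-SVP//B3LYP-D3(BJ)/def2-SVP in the gas phase. As for the shift, in electronic energy in the gas phase, the change from B3LYP-D3(BJ)/def2-SVP to PBE0-D3(BJ)/def2-SVP//B3LYP-D3(BJ)/def2-SVP moves the barrier, counted from the separated molecules, by 0.6 kcal/mol, which counts as about the same.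

A further level comes with a basis set of its own. It returns a 9.2 kcal/mol barrier in electronic energy above the separated molecules at M06-2X/6-31G(d)//B3LYP-D3(BJ)/def2-SVP in the gas phase. For this one, in electronic energy in the gas phase, the change from B3LYP-D3(BJ)/def2-SVP to M06-2X/6-31G(d)//B3LYP-D3(BJ)/def2-SVP raises the barrier, counted from the separated molecules, by 4.1 kcal/mol.

Two levels remain. For one of them, in electronic energy in the gas phase, the change from B3LYP-D3(BJ)/def2-SVP to ωB97X-D/6-311+G(d,p)//B3LYP-D3(BJ)/def2-SVP raises the barrier, counted from the separated molecules, by 5.6 kcal/mol. For the other, in electronic energy in the gas phase, the change from B3LYP-D3(BJ)/def2-SVP to ωB97M-V/def2-TZVP//B3LYP-D3(BJ)/def2-SVP raises the barrier, counted from the separated molecules, by 5.7 kcal/mol.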